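`COC(=O)[C:8]1=[C:1]([Si](C)(C)C)[O:2][C:10](=[O:9])[C:5]1=[O:3]`

A trimethylsilyl group sits on C1 and a methyl ester group on C8 in the reactant of the step `COC(=O)[C:8]1=[C:1]([Si](C)(C)C)[O:2][C:10](=[O:9])[C:5]1=[O:3]>>COC(=O)[C:8]([C:1]([Si](C)(C)C)=[O:2])=[C:5]=[O:3].[C-:10]#[O+:9]`. The step drawn here, read from left to right, is a loss of carbon monoxide from a furan-2,3-dione to an alpha-oxoketene. The reactant is a five-membered ring of C8, C1, O2, C10 and C5. C1 and C8 are joined by the one carbon-carbon double bond of the ring. C1 carries the silicon of the trimethylsilyl group and is bonded to the ring oxygen O2; its neighbour C8 carries the carbonyl carbon of the methyl ester group and is bonded to C5. O2 links C1 to C10, a carbonyl carbon whose oxygen outside the ring is O9. C10 and C5 are adjacent, and C5 holds the second ring carbonyl group, with O3 as its oxygen. The two carbonyl groups stand side by side in the ring, C10 as the carbonyl carbon of a cyclic ester and C5 as that of a ketone. C10 has no substituent beyond O2, O9 and C5. Two bonds break: O2-C10 and C10-C5. Both belong to C10, so this carbon leaves the ring with O9 alone attached, and the pair departs as carbon monoxide, in which C10-O9 rises to a triple bond. The ring opens to a chain. O2-C1 rises to a double bond, and C1 is now a carbonyl carbon with its trimethylsilyl group still in place. C8-C1 drops to a single bond. C5-C8 rises to a double bond, and C5, still bonded to O3, is now the central carbon of a ketene unit. C8, at the end of that unit, keeps the methyl ester group and holds C1 as its third neighbour. Barriers from the reactant at its lowest located minimum, in electronic energy, in the gas phase, on geometries optimised at B3LYP-D3(BJ)/def2-SVP. 29.4 kcal/mol at B3LYP-D3(BJ)/def2-SVP, 29.5 kcal/mol at ωB97M-V/def2-TZVP: this step's barrier moves by +0.1 kcal/mol between the two. Among the 219 steps of its class computed alike the median move is -0.5 kcal/mol; between -2.4 kcal/mol and +0.3 kcal/mol lie eight of ten: this step lies inside that span. Between B3LYP-D3(BJ)/def2-SVP and ωB97M-V/def2-TZVP the class's median move is small, -0.5 kcal/mol: on a next step of this class computed alike it is the allowance that counts: 1.9 kcal/mol around the barrier at B3LYP-D3(BJ)/def2-SVP with the median added, as in eight of ten or more of these steps. Tried on this step: 28.9 kcal/mol expected, 29.5 kcal/mol found at ωB97M-V/def2-TZVP: off by 0.6 kcal/mol, inside the allowance.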